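`Fc1ccc([C:6]#[N+:8][O-:7])cc1.COC[C:3]#[CH:4]`

The question is what happens to the barrier and the transition state of a nitrile oxide cycloaddition when the group on C3 of the alkyne is changed from methoxymethyl to trifluoromethyl. The alkyne `COC[C:3]#[CH:4]` bears a methoxymethyl group on C3 and a hydrogen on C4, while the alkyne `FC(F)(F)[C:3]#[CH:4]` bears a trifluoromethyl group on C3 and a hydrogen on C4. The methoxymethyl group joins C3 through a methylene carbon, and the trifluoromethyl group joins it through a carbon that carries three fluorines. Both alkynes meet the same nitrile oxide, `Fc1ccc([C:6]#[N+:8][O-:7])cc1`, which has a fluorophenyl ring on C6 and the chain C6, N8, O7. As drawn, the methoxymethyl reaction is `Fc1ccc([C:6]#[N+:8][O-:7])cc1.COC[C:3]#[CH:4]>>COC[c:3]1[c:6](-c2ccc(F)cc2)[n:8][o:7][cH:4]1`. Two bonds must form, C6-C3 and O7-C4, and the ring they close has five atoms: C3, C4, O7, N8 and C6. The varied group thus sits directly on an atom that gains a bond.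

The forecaster reasoned that a nitrile oxide would react more readily with an electron-poor alkyne. It reasoned that the trifluoromethyl group would lower the unoccupied orbital of the alkyne and would polarize that orbital toward C4. In the forecaster's view the methoxymethyl group would perturb the alkyne only weakly, and that alkyne should behave nearly like an unactivated one. The forecaster expected the trifluoromethyl member to have the lower barrier, and it guessed how wide the gap would be.

Unless something else is named, an energy here is an electronic energy at ωB97M-V/def2-TZVP on geometries from B3LYP-D3(BJ)/def2-SVP in the gas phase and a barrier is counted from the separated molecules. On the direction of the effect, the blind forecast that the trifluoromethyl member would have the lower barrier holds: the barrier in electronic energy above the separated molecules at ωB97M-V/def2-TZVP//B3LYP-D3(BJ)/def2-SVP in the gas phase for the methoxymethyl member, 14.2 kcal/mol, is higher than that for the trifluoromethyl member, 10.5 kcal/mol. The blind forecast of 2.5 kcal/mol for the gap by which the trifluoromethyl member would lie below the other, both barriers taken in electronic energy above the separated molecules at ωB97M-V/def2-TZVP//B3LYP-D3(BJ)/def2-SVP in the gas phase, came out 1.2 kcal/mol too small, which counts as a hit. Computed as one difference, the barrier in electronic energy above the separated molecules at ωB97M-V/def2-TZVP//B3LYP-D3(BJ)/def2-SVP in the gas phase of the methoxymethyl member lies 3.7 kcal/mol above that of the trifluoromethyl member. For the method behind the geometries, the barrier in electronic energy above the separated molecules at B3LYP-D3(BJ)/def2-SVP in the gas phase for the methoxymethyl member, 9.7 kcal/mol, is higher than that for the trifluoromethyl member, 6.7 kcal/mol.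

Now the transition states. By bond order is meant the Wiberg bond order in the IAO basis, by charge the IAO charge, at B3LYP-D3(BJ)/def2-SVP. The transition state is early in both members. The changed group stands on C3, and the bond to ask about is C6-C3, with O7-C4 as its counterpart in the closing ring. Here C6-C3 and O7-C4 are about equally far along at the transition state of the methoxymethyl member, and O7-C4 and C6-C3 are about equally far along at the transition state of the trifluoromethyl member. Across the pair, the two members are about the same in the mean share of their change in bond order that the two forming bonds have made, the charge on C6, the charge on O7 and the synchronicity, all at the transition state. The step ends in the isoxazoles `COCc1conc1-c1ccc(F)cc1` and `Fc1ccc(-c2nocc2C(F)(F)F)cc1`, and for this end of the path the reaction energy in electronic energy between the separate, relaxed molecules of the two sides at ωB97M-V/def2-TZVP//B3LYP-D3(BJ)/def2-SVP in the gas phase for the trifluoromethyl member, -88.9 kcal/mol, is lower than that for the methoxymethyl member, -85.5 kcal/mol.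

Back at the saddle point, the two alkyne carbons remain to be examined. At C3, the carbon that bears the changed group, the charge on C3 at the transition state of the trifluoromethyl member, -0.15 e, is more negative than that at the transition state of the methoxymethyl member, -0.10 e. At the terminal carbon, the charge on C4 at the transition state of the trifluoromethyl member, -0.11 e, is more positive than that at the transition state of the methoxymethyl member, -0.17 e. Does the charge on C4 go along with the barrier in this pair?

In this pair the lower barrier in electronic energy above the separated molecules at ωB97M-V/def2-TZVP//B3LYP-D3(BJ)/def2-SVP in the gas phase goes with the less negative charge on C4 at the transition state.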